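`[H]/N=[C:3](\C)[O:5][N:6]=[C:4](C)C`

Which barrier belongs to making C3-N6 and breaking C3-O5 in `[H]/N=[C:3](\C)[O:5][N:6]=[C:4](C)C>>[H]/N=[C:3](\C)[N+:6]([O-:5])=[C:4](C)C`, in each of two kinds of calculation, and what allowance does a next step of its class carry? A carbon-nitrogen bond forms and a carbon-oxygen bond breaks: this pattern the step shares with the other members of its class, steps that start from one molecule, all from two public data sets, all recomputed alike. The sorting looks at the changing bonds and at which of them share an atom, at nothing beyond in the molecule; the members hold up to 10 non-hydrogen atoms.

The reactant is an open chain with eight non-hydrogen atoms and no formal charge. C3 bears a methyl group, a double bond to a nitrogen that carries one hydrogen, and a single bond to O5. O5 has its other bond to N6, and N6 is doubly bonded to C4. C4 carries two methyl groups, and this end of the molecule is the oxime of acetone. C3 and N6 are both bonded to O5, and the new bond joins the two ends of this three-atom chain. The product is a nitrone, with no ring: N6 now bears C3, O5 and C4 and has a positive formal charge, while O5, bonded to N6 alone, has a negative formal charge. C3 now bears N6 where it bore O5.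

On geometries from B3LYP-D3(BJ)/def2-SVP throughout: electronic energies in the gas phase, with barriers from the minimum at the reactant end of the path. This step's barrier is 52.0 kcal/mol at M06-2X/def2-TZVP and 51.9 kcal/mol at ωB97M-V/def2-TZVP: it moves by -0.1 kcal/mol. Over 120 steps of the class, computed alike, that change has a median of -2.3 kcal/mol; its middle eight tenths run from -3.1 kcal/mol to -0.2 kcal/mol: this step lies over the upper end of that span. What carries over to a next step computed alike is the barrier at M06-2X/def2-TZVP plus the class's median, with an allowance of 2.1 kcal/mol, as an estimate of the barrier at ωB97M-V/def2-TZVP: in the class itself that held for eight of ten or more of the steps. If nothing is added, this step's barrier at M06-2X/def2-TZVP is 0.1 kcal/mol off the one at ωB97M-V/def2-TZVP; adding the median gives 49.7 kcal/mol and leaves 2.2 kcal/mol: outside the allowance; on this step the median added makes the miss larger, not smaller. The 120 steps counted include this step.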